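In the reactant `C1CC1[C@H:4]([O:1][CH:3]=[CH2:8])[CH:7]=[CH2:9]` the oxygen O1 links two carbon fragments. On one side stands a vinyl group, C3 doubly bonded to the terminal methylene C8. On the other side stands C4, a stereocentre that carries three things besides its hydrogen: the oxygen, a cyclopropyl ring, and a second vinyl group made of C7 and the terminal methylene C9. Neither C8 nor C9 bears any substituent.

Which bonds must change to reach the product `C1CC1/[CH:4]=[CH:7]/[CH2:9][CH2:8][CH:3]=[O:1]`? C8-C9 forms and O1-C4 breaks. C3-O1 rises to a double bond, which gives the aldehyde, and C4-C7 rises to a double bond next to the cyclopropyl ring. C8-C3 drops to a single bond, and C7-C9 drops to a single bond. The reacting atoms form a ring of six atoms at the transition state, and its shape is a boat.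

What would one expect from the structures alone? The forecaster reasoned that the cyclopropyl group on C4 could stabilise developing charge at the carbon that gives up the oxygen. It therefore expected the carbon-oxygen bond to run ahead of the new carbon-carbon bond. The forecaster thought that the unsubstituted ends C8 and C9 would neither hamper nor push the bond formation. The transition state was expected near the middle of the path, and the path should run as one continuous stage with no intermediate. For the barrier, the forecaster reasoned that the boat shape would cost something over a chair, and that the cyclopropyl group should give a small part of this back.

Two conventions come before any number. For the energies, the level is B3LYP-D3(BJ)/def2-SVP in the gas phase and the energies are given in electronic energy, unless something else is named; a barrier is counted from the minimum at the reactant end of the path. For the bonds, by bond order is meant the Wiberg bond order in the IAO basis, by charge the IAO charge.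

Where does the top of the path lie, and how do the two bonds stand there? In the calculation, at 42% of the stretch of the path in which the bonds change the electronic energy at B3LYP-D3(BJ)/def2-SVP in the gas phase is 27.5 kcal/mol above the minimum at the reactant end of the path, with C8-C9 at 2.52 Å (bond order 0.25), O1-C4 at 2.03 Å (0.34). On the placement of the saddle point, the blind forecast that the transition state would be central holds: judged by how far the bond changes have come, the transition state is central.

Do the two bonds change one after the other? The forecast that O1-C4 would change before C8-C9 along the path holds: along the path C8-C9 lags behind O1-C4.

How high is the climb? The path's own level yields a 27.5 kcal/mol barrier in electronic energy above the minimum at the reactant end of the path at B3LYP-D3(BJ)/def2-SVP in the gas phase. A single-point energy on the same geometry yields a 34.7 kcal/mol barrier in electronic energy above the minimum at the reactant end of the path at ωB97M-V/def2-TZVP//B3LYP-D3(BJ)/def2-SVP in the gas phase. As for the height, the blind forecast of 32.0 kcal/mol for the barrier in electronic energy above the minimum at the reactant end of the path at B3LYP-D3(BJ)/def2-SVP in the gas phase lies 4.5 kcal/mol over the calculated value.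

Is there any stop between the two ends? The blind forecast that the path would run in one stage holds: the path runs in one stage.

What remains to look at is the product end, where the carbon chain is joined and the oxygen belongs to the aldehyde: at 97% of the stretch of the path in which the bonds change the electronic energy at B3LYP-D3(BJ)/def2-SVP in the gas phase is 0.8 kcal/mol below the minimum at the reactant end of the path, with C8-C9 at 1.70 Å (bond order 0.90), O1-C4 at 2.46 Å (0.02).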